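The job in `F[C:2]F.CCC[C:7](C)=[CH2:6]>>CCC[C@@:7]1(C)[C:2](F)(F)[CH2:6]1` comes down to three bonds: C2-C6 forms, C2-C7 forms, and C6-C7 drops to a single bond. As drawn, from left to right, this step is an addition of a singlet carbene to an alkene (cyclopropanation). On the left stand two separate molecules. One is difluorocarbene, `F[C:2]F`, a single carbon, C2, carrying two fluorine atoms and nothing else. The other is `[CH2:6]=[C:7](C)CCC`, a six-carbon alkene with its double bond between C6 and C7. C6 is a methylene end with two hydrogens, and C7 is the substituted end, bearing a methyl group and a propyl chain. On the right stands one molecule, `CCC[C@:7]1(C)[CH2:6][C:2]1(F)F`, a difluorinated cyclopropane with a three-membered carbon ring. No atom leaves either molecule, and the drawing has no by-product. C2 goes from two bonds to four. C7 is a stereocentre in the product, drawn with one definite configuration. Each reaction energy is the difference between the separate, relaxed molecules of the two sides: what the product side has, less what the reactant side has; throughout this class two molecules become one; the geometries, the harmonic frequencies and the energies all come from one level, B3LYP-D3(BJ)/def2-SVP in the gas phase. For this step the calculation gives a reaction energy of -55.9 kcal/mol in electronic energy and of -51.8 kcal/mol with zero-point energy: its correction is +4.1 kcal/mol. Zero-point energy is what vibrations hold even at absolute zero; where two molecules join, part of their translation and rotation turns into new vibrations, which add to the product side's zero-point energy. Across all classes, over 22,029 computed steps in which two molecules become one (none larger than 28 non-hydrogen atoms), around a median of +4.5 kcal/mol, four in five of the corrections lie from +3.4 kcal/mol to +5.6 kcal/mol; so a step of no known class is estimated by its electronic reaction energy plus 4.5 kcal/mol, with 1.1 kcal/mol as the margin. That count is mostly of cycloadditions, though, and a whole class of any kind can lie outside its margin. For the 134 steps counted in this class alone the correction has a median of +4.0 kcal/mol and spans +3.6 kcal/mol to +4.3 kcal/mol in four cases of five; the step told here stands inside that range. To estimate the reaction energy with zero-point energy of a further step of this class, add 4.0 kcal/mol to its electronic reaction energy and allow 0.4 kcal/mol, as far as that range reaches from the median; what the margin covers is the correction's spread, not the error of a reaction energy. On this step, by the count of molecules alone, -55.9 kcal/mol plus 4.5 kcal/mol gives -51.4 kcal/mol, 0.4 kcal/mol from the computed -51.8 kcal/mol: inside the count's margin of 1.1 kcal/mol. The class's rule yields -55.9 kcal/mol plus 4.0 kcal/mol, that is -51.9 kcal/mol, and leaves 0.1 kcal/mol to the computed -51.8 kcal/mol: inside the class's margin of 0.4 kcal/mol; here the class's rule comes nearer.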